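`N[C:4](N)=[N:6][CH:8]=O`

A ring of four atoms, H8, C4, N6 and C8, carries the bond changes of this step at its saddle point: `N[C:4](N)=[N:6][CH:8]=O>>N[CH:4](N)[N:6]=[C:8]=O`.

What do the two sides of the drawing say? On the left, C8 holds H8 and a doubly bonded oxygen, N6 bridges C8 and C4, and C4 bears two amino groups. On the right, the former H8 is bonded to C4. The hydrogen has passed from one neighbour of N6 to the other. C4-H8 forms and C8-H8 breaks. C8-N6 rises to a double bond, and C4-N6 drops to a single bond. The two amino groups and the oxygen keep their drawn bonds.

The saddle point and the minima on both sides of it were optimised at B3LYP-D3(BJ)/def2-SVP. Every other level in this text is a single point on those geometries. How high is the barrier at the geometry's own level, and what is the reaction energy there? And how far does each number differ from level to level, with the structures kept?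

Energies are given in electronic energy at B3LYP-D3(BJ)/def2-SVP in the gas phase, unless something else is named, and a barrier is counted from the minimum at the reactant end of the path. For the passage of H8 from C8 to C4, the calculation gives a barrier of 54.8 kcal/mol in electronic energy above the minimum at the reactant end of the path at B3LYP-D3(BJ)/def2-SVP in the gas phase. The step as a whole carries a reaction energy of 7.4 kcal/mol in electronic energy between the minima at the two ends of the path at B3LYP-D3(BJ)/def2-SVP in the gas phase.

Which numbers belong to B3LYP/def2-SVP, whose basis set is the one already used? On those geometries it yields a barrier of 55.3 kcal/mol in electronic energy above the minimum at the reactant end of the path at B3LYP/def2-SVP//B3LYP-D3(BJ)/def2-SVP in the gas phase. For the whole step it yields a reaction energy of 7.2 kcal/mol in electronic energy between the minima at the two ends of the path at B3LYP/def2-SVP//B3LYP-D3(BJ)/def2-SVP in the gas phase. Going from B3LYP-D3(BJ)/def2-SVP to B3LYP/def2-SVP//B3LYP-D3(BJ)/def2-SVP, in electronic energy in the gas phase, moves the barrier, counted from the minimum at the reactant end of the path, by 0.4 kcal/mol, which counts as about the same.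

Two levels remain, and their names carry a new basis set. What does M06-2X/def2-TZVP give for this saddle point? On those geometries it comes to a barrier of 56.9 kcal/mol in electronic energy above the minimum at the reactant end of the path at M06-2X/def2-TZVP//B3LYP-D3(BJ)/def2-SVP in the gas phase. Its figure for the whole step is a reaction energy of 4.7 kcal/mol in electronic energy between the minima at the two ends of the path at M06-2X/def2-TZVP//B3LYP-D3(BJ)/def2-SVP in the gas phase. Going from B3LYP-D3(BJ)/def2-SVP to M06-2X/def2-TZVP//B3LYP-D3(BJ)/def2-SVP, in electronic energy in the gas phase, raises the barrier, counted from the minimum at the reactant end of the path, by 2.0 kcal/mol.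

And ωB97M-V/def2-TZVP, on the same structures? On the same geometries it comes to a barrier of 55.6 kcal/mol in electronic energy above the minimum at the reactant end of the path at ωB97M-V/def2-TZVP//B3LYP-D3(BJ)/def2-SVP in the gas phase. The whole step stands at a reaction energy of 5.2 kcal/mol in electronic energy between the minima at the two ends of the path at ωB97M-V/def2-TZVP//B3LYP-D3(BJ)/def2-SVP in the gas phase. Going from B3LYP-D3(BJ)/def2-SVP to ωB97M-V/def2-TZVP//B3LYP-D3(BJ)/def2-SVP, in electronic energy in the gas phase, moves the barrier, counted from the minimum at the reactant end of the path, by 0.7 kcal/mol, which counts as about the same.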